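In `C[c:2]1[n:3][cH:7][cH:6][n:8][n:10]1.COC(=O)[CH:5]=[CH2:4]>>COC(=O)[C@H:5]1[C@@:2]2(C)[N:3]=[CH:7][C@H:6]([N:8]=[N:10]2)[CH2:4]1`, what has to be made and what has to be broken: C2-C5, C6-C4, anything else? The step drawn here, read from left to right, is a Diels-Alder reaction of an azine with an alkene. Start with the new bonds. C2-C5 forms and C6-C4 forms, so two bonds form, and each of them joins a ring carbon of the azine to a carbon of the alkene. And what breaks? Nothing breaks outright: every pair of atoms joined in the reactants is still joined in the product, and all the other changes are changes of bond order.

Now look at the azine, `C[c:2]1[n:3][cH:7][cH:6][n:8][n:10]1`. It is a triazine, a ring of six atoms. Walk round it and you meet C2, N3, C7, C6, N8 and N10, and then C2 again. Three of the six ring atoms are nitrogen, and N8 and N10 are neighbours. Where are the two atoms that take the new bonds? C2 and C6 lie three bonds apart, whichever way round the ring you count. What does each of them carry? C2 bears the methyl group, and both of its ring neighbours, N3 and N10, are nitrogen. C6 bears a hydrogen, and its ring neighbours are N8 and C7, which bears a hydrogen too.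

The alkene is methyl acrylate, `COC(=O)[CH:5]=[CH2:4]`. Its double bond joins C5 and C4. C5 bears the ester group and one hydrogen, and C4 is a methylene end.

So C2-C5 joins the carbon with the methyl group to the carbon with the ester group, and C6-C4 joins the carbon with the hydrogen to the methylene end. What do you get? The product is `COC(=O)[C@H:5]1[C@@:2]2(C)[N:3]=[CH:7][C@H:6]([N:8]=[N:10]2)[CH2:4]1`. C2 and C6 are now bridgeheads, linked by three bridges of two atoms each: N3 and C7, N10 and N8, C5 and C4. C5-C4 drops to a single bond. So do C2-N3, C2-N10, N8-C6 and C7-C6. N3-C7 rises to a double bond, and N10-N8 rises to a double bond. The methyl group on C2 and the ester group on C5 stay where they were, now on neighbouring atoms of the bicyclic product.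

Energies are electronic, at B3LYP-D3(BJ)/def2-SVP in the gas phase, counted from the complex of the two partners; how far a bond has come means the share made of its change in Wiberg bond order between the path's two ends. 22.1 kcal/mol up to the saddle point, -4.2 kcal/mol from end to end of the path. The saddle point in numbers: C2-C5 2.27 Å (bond order 0.32) and C6-C4 1.99 Å (bond order 0.49). On the mean the two forming bonds have come 43% of their way at the saddle point; the 210 steps of its class computed alike show a median of 42%, eight of ten between 39% and 44%: this step lies at the upper edge of that span, within a point of its end. Cut in two at their median reaction energy, -7.0 kcal/mol, these steps part so: the more downhill half has its saddle points at a median of 41%, the other half at 43%: in this class the bonds have come less far at the saddle points of the more downhill steps; this step is of the less downhill half. Its class beside two others computed alike, in the order of their median reaction energies; each gives that median and the median of how far the bonds have come at the saddle points: 78 steps of the kind a Diels-Alder reaction with an alkyne as the dienophile: -54.9 kcal/mol, 29%; 657 steps of the kind a 1,3-dipolar cycloaddition of a diazo compound to an alkene: -23.3 kcal/mol, 34%; this step's own class, 210 steps: -7.0 kcal/mol, 42%. In this step's class the bonds have come within 3 points of the class's median in eight of ten or more of the steps: so much to allow for on a next step of the class; less far the more downhill that next step is. For steps of this kind the more reliable ωB97M-V/def2-TZVP puts the reaction energy about 6 kcal/mol lower than B3LYP-D3(BJ)/def2-SVP does, which would make it about -10 kcal/mol for this step. At ωB97M-V/def2-TZVP the median reaction energy for this step's class would be about -13 kcal/mol in place of -7.0 kcal/mol. At ωB97M-V/def2-TZVP the median reaction energy for the 1,3-dipolar cycloaddition of a diazo compound to an alkene would be about -31 kcal/mol in place of -23.3 kcal/mol.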